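Bonds to make in `CC(C)[C:1](COC/[CH:7]=[CH:8]/[CH:9]=[CH2:5])=[CH2:3]>>CC(C)[C@:1]12COC[C@H:7]1[CH:8]=[CH:9][CH2:5][CH2:3]2`: C5-C3 and C7-C1. Nothing is drawn as breaking outright. What happens to the double bonds is the other half of the bookkeeping: C5-C9 drops to a single bond, C8-C7 drops to a single bond, C3-C1 drops to a single bond, and C9-C8 rises to a double bond. Reading the left side: C7, C8, C9 and C5 form a chain with two double bonds, C1 and C3 carry the third double bond, C1 bears the isopropyl group and C3 is a methylene end. A tether of carbon, oxygen and carbon joins C1 to C7. On the right side, C1, C3, C5, C9, C8 and C7 make a six-membered ring, and a five-membered ring holds the oxygen of the tether. The two rings share C7-C1.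

The step drawn here, read from left to right, is an intramolecular Diels-Alder reaction. At the saddle point the ring fusion is cis.

The saddle point and the minima on both sides were optimised at B3LYP-D3(BJ)/def2-SVP. Every other level in these notes is a single point on those geometries. How high is the barrier at the geometry's own level? What does each single point give for the same step, and how far does that lie from the first number? What does the reaction energy come to, level by level?

For these notes, energies are given in electronic energy at B3LYP-D3(BJ)/def2-SVP in the gas phase and a barrier is counted from the reactant at its lowest located minimum, unless something else is named. My reference for everything below: the step carries a barrier of 23.1 kcal/mol above the reactant at its lowest located minimum, in electronic energy at B3LYP-D3(BJ)/def2-SVP in the gas phase. Beside it stands a -32.8 kcal/mol reaction energy between the reactant and the product, each at its lowest located minimum, in electronic energy at B3LYP-D3(BJ)/def2-SVP in the gas phase.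

Now the single points, one name after another. The first of them comes to a barrier of 30.1 kcal/mol above the reactant at its lowest located minimum, in electronic energy at B3LYP/6-31G(d)//B3LYP-D3(BJ)/def2-SVP in the gas phase. For the whole step it has a -26.4 kcal/mol reaction energy between the reactant and the product, each at its lowest located minimum, in electronic energy at B3LYP/6-31G(d)//B3LYP-D3(BJ)/def2-SVP in the gas phase. Set against B3LYP-D3(BJ)/def2-SVP, B3LYP/6-31G(d)//B3LYP-D3(BJ)/def2-SVP raises the barrier, counted from the reactant at its lowest located minimum, by 7.0 kcal/mol; both barriers are in electronic energy in the gas phase.

Next in line, the step carries a barrier of 20.9 kcal/mol above the reactant at its lowest located minimum, in electronic energy at PBE0-D3(BJ)/def2-SVP//B3LYP-D3(BJ)/def2-SVP in the gas phase. Its energy balance is a -43.5 kcal/mol reaction energy between the reactant and the product, each at its lowest located minimum, in electronic energy at PBE0-D3(BJ)/def2-SVP//B3LYP-D3(BJ)/def2-SVP in the gas phase. Set against B3LYP-D3(BJ)/def2-SVP, PBE0-D3(BJ)/def2-SVP//B3LYP-D3(BJ)/def2-SVP lowers the barrier, counted from the reactant at its lowest located minimum, by 2.2 kcal/mol; both barriers are in electronic energy in the gas phase.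

Then a pair with one functional name and two basis sets. Taking the first of the pair, the step carries a barrier of 25.0 kcal/mol above the reactant at its lowest located minimum, in electronic energy at M06-2X/6-31G(d)//B3LYP-D3(BJ)/def2-SVP in the gas phase. Its energy balance is a -38.4 kcal/mol reaction energy between the reactant and the product, each at its lowest located minimum, in electronic energy at M06-2X/6-31G(d)//B3LYP-D3(BJ)/def2-SVP in the gas phase. Set against B3LYP-D3(BJ)/def2-SVP, M06-2X/6-31G(d)//B3LYP-D3(BJ)/def2-SVP raises the barrier, counted from the reactant at its lowest located minimum, by 1.9 kcal/mol; both barriers are in electronic energy in the gas phase. The second of the pair has a barrier of 26.5 kcal/mol above the reactant at its lowest located minimum, in electronic energy at M06-2X/6-311+G(d,p)//B3LYP-D3(BJ)/def2-SVP in the gas phase. Beside that goes a -34.5 kcal/mol reaction energy between the reactant and the product, each at its lowest located minimum, in electronic energy at M06-2X/6-311+G(d,p)//B3LYP-D3(BJ)/def2-SVP in the gas phase. Set against B3LYP-D3(BJ)/def2-SVP, M06-2X/6-311+G(d,p)//B3LYP-D3(BJ)/def2-SVP raises the barrier, counted from the reactant at its lowest located minimum, by 3.4 kcal/mol; both barriers are in electronic energy in the gas phase.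

One name remains. The calculation there has a barrier of 29.2 kcal/mol above the reactant at its lowest located minimum, in electronic energy at ωB97X-D/def2-TZVP//B3LYP-D3(BJ)/def2-SVP in the gas phase. For the whole step it has a -35.8 kcal/mol reaction energy between the reactant and the product, each at its lowest located minimum, in electronic energy at ωB97X-D/def2-TZVP//B3LYP-D3(BJ)/def2-SVP in the gas phase. Set against B3LYP-D3(BJ)/def2-SVP, ωB97X-D/def2-TZVP//B3LYP-D3(BJ)/def2-SVP raises the barrier, counted from the reactant at its lowest located minimum, by 6.1 kcal/mol; both barriers are in electronic energy in the gas phase.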